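`CC[C:3]1=[CH:5][CH:1]=[C:12](C)[CH2:4][CH2:6]1.Cl[C:13]#[CH:7]`

One position varies in this series, the group on C3 of a methyl-substituted cyclohexadiene ring: it is ethyl in `CCC1=CC=C(C)CC1`, ethoxy in `CCOC1=CC=C(C)CC1`, acetoxymethyl in `CC(=O)OCC1=CC=C(C)CC1` and propyl in `CCCC1=CC=C(C)CC1`. Each of the four meets the same alkyne, `C#CCl`. Drawn for the ethyl member, with labels on the reacting atoms, the reaction is `CC[C:3]1=[CH:5][CH:1]=[C:12](C)[CH2:4][CH2:6]1.Cl[C:13]#[CH:7]>>CC[c:3]1[cH:5][cH:1][c:12](C)[cH:4][cH:6]1.Cl[CH:13]=[CH2:7]`. The labels are the same in the other three members, and what follows uses them throughout.

What the members share is the exchange of two hydrogens. The ring has two double bonds, C3=C5 and C1=C12, and two saturated carbons, C4 and C6, which are bonded to each other. H4 leaves C4 and ends on C7, while H6 leaves C6 and ends on C13, the alkyne carbon that bears chlorine. Two bonds form and two break, all in one step as drawn. The ring of the reactant has six atoms, and so has the benzene ring of `CCc1ccc(C)cc1`. The alkyne, drawn with a triple bond, ends as `C=CCl`, drawn with a double bond.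

Where does the variation sit relative to these atoms? C3 stands in none of the four bonds that form or break, yet it is bonded directly to C6, one of the two carbons that give up a hydrogen. C4, the other, is bonded to C12, which carries the methyl group in every member. The members fall into groups by the atom attached to C3. In the ethyl, propyl and acetoxymethyl members that atom is carbon; in the ethoxy member it is oxygen. Within the carbon group, ethyl and propyl are plain chains, whereas acetoxymethyl has a methylene carbon that bears the oxygen of an ester group.

How high is the climb in each member? The setting, unless another is named: electronic energy, ωB97M-V/def2-TZVP//B3LYP-D3(BJ)/def2-SVP, the gas phase, with a barrier measured from the separated molecules. Across the series, in rising order of the barrier in electronic energy above the separated molecules at ωB97M-V/def2-TZVP//B3LYP-D3(BJ)/def2-SVP in the gas phase: the acetoxymethyl member, 31.8 kcal/mol, and the propyl member, 32.4 kcal/mol, and the ethyl member, 32.5 kcal/mol, about the same; the ethoxy member, 34.4 kcal/mol. Those four values span a range of 2.6 kcal/mol between the lowest and the highest value of the barrier in electronic energy above the separated molecules at ωB97M-V/def2-TZVP//B3LYP-D3(BJ)/def2-SVP in the gas phase in the series. Beside that stands a range of 3.0 kcal/mol between the lowest and the highest value of the barrier in electronic energy above the separated molecules at B3LYP-D3(BJ)/def2-SVP in the gas phase in the series.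

Which other quantity changes from member to member along with the barrier? The reaction energy is the one to take up next, as it compares the two ends of the step. Here, in rising order of the reaction energy in electronic energy between the separate, relaxed molecules of the two sides at ωB97M-V/def2-TZVP//B3LYP-D3(BJ)/def2-SVP in the gas phase: the ethyl member, -54.7 kcal/mol, and the acetoxymethyl member, -54.6 kcal/mol, and the propyl member, -54.6 kcal/mol, about the same; the ethoxy member, -52.2 kcal/mol.

The saddle point itself is the next place to look, and the question there is how far the four bonds have come. By bond order is meant the Wiberg bond order in the IAO basis, by charge the IAO charge, at B3LYP-D3(BJ)/def2-SVP. In the calculation, the transition state is early in all four members. Among the carbon-bound groups, the four forming and breaking bonds have made 31% of their change in bond order on average at the transition state of the ethyl member, and the four forming and breaking bonds have made 31% of their change in bond order on average at the transition state of the propyl member. Likewise, the four forming and breaking bonds have made 31% of their change in bond order on average at the transition state of the acetoxymethyl member. With oxygen on C3, the four forming and breaking bonds have made 32% of their change in bond order on average at the transition state of the ethoxy member.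

What of H6, the hydrogen that leaves the carbon bonded to C3? The optimised structures have H6-C13 at 1.55 Å and C6-H6 at 1.23 Å at the transition state of the ethyl member and H6-C13 at 1.53 Å and C6-H6 at 1.23 Å at the transition state of the acetoxymethyl member. Alongside these stand H6-C13 at 1.50 Å and C6-H6 at 1.24 Å at the transition state of the propyl member and H6-C13 at 1.51 Å and C6-H6 at 1.24 Å at the transition state of the ethoxy member.

How evenly do the bonds change across the step? The calculation assigns a synchronicity of 0.97 at the transition state of the propyl member and a synchronicity of 0.98 at the transition state of the ethyl member. To the two members that carry oxygen in the group it assigns a synchronicity of 0.98 at the transition state of the acetoxymethyl member and a synchronicity of 0.98 at the transition state of the ethoxy member. The two hydrogens can also be compared directly on the ring side. At the transition state of the ethoxy member, H4-C4 and C6-H6 are about equally far along, and at the transition state of the propyl member, C6-H6 and H4-C4 are about equally far along.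

One further quantity sits on the atom bonded to C3: what charge does C6 carry? The structures with carbon on C3 have a charge of -0.20 e on C6 at the transition state of the propyl member, a charge of -0.20 e on C6 at the transition state of the acetoxymethyl member and a charge of -0.20 e on C6 at the transition state of the ethyl member. The structure with oxygen on C3 has a charge of -0.21 e on C6 at the transition state of the ethoxy member.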